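A: One look at the structures started the forecast: `COc1ccc([C:9]2=[CH:4][CH2:6]S[CH2:5]2)cc1>>COc1ccc(-[c:9]2[cH:4][cH:6]s[cH:5]2)cc1.[H][H]`. The forecaster pictured the sulfur ring going over to a thiophene in one thermal event.

B: Which atoms carry that?

A: C5 and C6 are the two saturated ring carbons, each bonded to the sulfur. H5 sits on C5 and H6 on C6. C9 and C4 complete the ring through their double bond, and C9 bears the methoxyphenyl group.

A: As drawn, from left to right, this step is a loss of dihydrogen from a five-membered ring (a 1,4-elimination across the ring).

B: What must the barrier pay for?

A: The forecaster reasoned that H6-C6 and C5-H5 must be substantially broken before H6-H5 and the new ring repay the cost. That should still make for a high barrier. The sulfur lone pairs and the aryl group were expected to lend some stabilization to the transition state. The forecaster guessed one figure from all this.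

B: And the geometry of the saddle point?

A: The forecaster pictured a nearly symmetric transition state with both bonds to hydrogen stretched alike. C9 stands next to C5. The forecaster mistakenly reasoned that C9 could accept a little more electron deficiency from C5 (allylic conjugation would pass it to C4, not to the middle carbon C9), so it judged that C5-H5 would run marginally ahead of H6-C6. The forecaster concluded that the transition state would be central, since the bonds should be partly broken and the ring only part way to its final form.

B: Start with the energy. What does the calculation say?

A: The setting, unless another is named: electronic energy, ωB97M-V/def2-TZVP//B3LYP-D3(BJ)/def2-SVP, the gas phase, with a barrier measured from the minimum at the reactant end of the path. The step as drawn carries a reaction energy that comes to 14.6 kcal/mol in electronic energy between the minima at the two ends of the path at ωB97M-V/def2-TZVP//B3LYP-D3(BJ)/def2-SVP in the gas phase.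

B: And the climb?

A: The calculation gives a barrier that comes to 62.9 kcal/mol in electronic energy above the minimum at the reactant end of the path at ωB97M-V/def2-TZVP//B3LYP-D3(BJ)/def2-SVP in the gas phase. The blind forecast of 45.0 kcal/mol for the barrier in electronic energy above the minimum at the reactant end of the path at ωB97M-V/def2-TZVP//B3LYP-D3(BJ)/def2-SVP in the gas phase lies 17.9 kcal/mol under the calculated value.

B: Now the stretch of H6-C6.

A: The path opens with H6-C6 measuring 1.10 Å at the reactant end of the path, and then comes H6-C6 measuring 1.55 Å at the transition state. The forecast of 1.44 Å for H6-C6 is 0.11 Å shorter than the calculated value.

B: And C5-H5 on the other carbon?

A: The optimised structures have C5-H5 measuring 1.10 Å at the reactant end of the path, and next C5-H5 measuring 1.53 Å at the transition state. The forecast of 1.47 Å for C5-H5 is 0.06 Å shorter than the calculated value and counts as a hit.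

B: What of the new bond between the two hydrogens?

A: The saddle point shows H6-H5 measuring 1.03 Å, and the free molecule has H6-H5 measuring 0.76 Å at the product end of the path. For the next questions, the bond orders are of Wiberg's kind, in the IAO basis and the charges are IAO charges, at B3LYP-D3(BJ)/def2-SVP.

B: Where do the ring bonds between carbons stand?

A: Around the ring the computed structure has a C6-C4 bond order of 1.29 at the transition state, a C4-C9 bond order of 1.54 and a C9-C5 bond order of 1.23.

B: Do the two departing hydrogens carry charge?

A: The first of them appears as H6 with a charge of 0.14 e at the reactant end of the path and H6 with a charge of 0.00 e at the transition state. Its partner appears as H5 with a charge of 0.14 e at the reactant end of the path and H5 with a charge of 0.01 e at the transition state.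

B: How does the path run, and how far have the bonds come at the saddle point?

A: The path has a single stage. In bond order, H6-C6 stands at 52% of its change in bond order at the transition state, and C5-H5 stands at 51% of its change in bond order. H6-H5 stands at 44% of its change in bond order. On average the three forming and breaking bonds stand at 49% of their change in bond order, with a synchronicity of 0.95 at the transition state. The blind forecast that the transition state would be central holds: the saddle point is central.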